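In the reaction as drawn, `C[CH2:4][OH:5].C[C:6](CC(F)F)=[O:3]>>C[CH:4]=[O:5].C[C@H:6](CC(F)F)[OH:3]`, C4 of ethanol carries a methyl group, a further hydrogen, H4 and the hydroxyl oxygen O5, which bears H5, while the carbonyl carbon C6 of the ketone carries a methyl group and a methylene group that ends in a difluoromethyl group.

As drawn, from left to right, this step is an uncatalysed transfer of two hydrogens from an alcohol to a carbonyl group.

Ethanol, `C[CH2:4][OH:5]`, gives up H4 and H5 and becomes acetaldehyde, `C[CH:4]=[O:5]`. The ketone, `C[C:6](=[O:3])CC(F)F`, takes up both hydrogens and becomes the alcohol `C[C@@H:6]([OH:3])CC(F)F`. H4 passes from C4 to C6: the C4-H4 bond breaks and the C6-H4 bond forms. H5 passes from O5 to O3: the O5-H5 bond breaks and the H5-O3 bond forms. C4-O5 rises to a double bond, and C6-O3 drops to a single bond. C6 has three bonded neighbours in the ketone and four in the alcohol: the methyl group, the methylene group, the former H4 and the hydroxyl oxygen O3. The drawing of the alcohol fixes one configuration at C6.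

The barriers told here are electronic energies, all at B3LYP-D3(BJ)/def2-SVP; every barrier is taken from the separated molecules; the geometries are those optimised in the gas phase, and a solvent model enters by single-point energies on them. This step has a barrier of 23.7 kcal/mol in a conductor-like polarizable continuum model of acetonitrile and one of 23.2 kcal/mol in the SMD (solvation model based on density) continuum model of acetonitrile; the shift with the change of model is -0.5 kcal/mol. In the class as counted, 249 steps, the barrier shifts by a median of -0.8 kcal/mol, in eight of ten steps by -1.0 kcal/mol to -0.5 kcal/mol; this step belongs to those counted and lies at the upper edge of that span. Should a further step of the class come up, the class's rule gives that step's barrier in the SMD model of acetonitrile as the one in the conductor-like model of acetonitrile less 0.8 kcal/mol, plus or minus 0.3 kcal/mol, the span's greatest distance from the median; no error of a continuum model is in that margin, only the spread of the shift. Carried out on this step, the rule gives 23.7 kcal/mol less 0.8 kcal/mol, that is 22.9 kcal/mol; computed in the SMD model of acetonitrile, the barrier is 23.2 kcal/mol, and that leaves 0.3 kcal/mol, inside the margin; without the 0.8 kcal/mol of the rule the gap is 0.5 kcal/mol. On the same geometries the more reliable ωB97M-V/def2-TZVP puts this step's gas-phase barrier 9.0 kcal/mol higher than B3LYP-D3(BJ)/def2-SVP does.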